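In `C[C:6]#[N+:4][O-:1]`, acetonitrile oxide, a methyl group sits on C6, the carbon end of the three-atom chain C6, N4, O1; C6 is triply bonded to N4, which carries a formal positive charge, and O1 carries a formal negative charge. The partner, `O=C1[CH:3]=[CH:9]C(=O)C(F)=C1`, is a fluorine-bearing para-benzoquinone: a six-membered ring with two carbonyl groups opposite each other and two ring double bonds. The double bond that reacts joins C9 and C3. Each of these two carbons carries one hydrogen and is bonded to a carbonyl carbon of the ring. The fluorine stands on the other ring double bond, on the carbon bonded to the carbonyl carbon next to C9. The remaining carbon of that double bond carries a hydrogen and is bonded to the carbonyl carbon next to C3. With labels on the reacting atoms, the reaction is `C[C:6]#[N+:4][O-:1].O=C1C=C(F)C(=O)[CH:9]=[CH:3]1>>C[C:6]1=[N:4][O:1][C@@H:3]2C(=O)C=C(F)C(=O)[C@H:9]12`. In it, C6-C9 forms and O1-C3 forms, C6-N4 goes from a triple to a double bond, and C9-C3 drops to a single bond. The product, `C[C:6]1=[N:4][O:1][C@@H:3]2C(=O)C=C(F)C(=O)[C@H:9]12`, is bicyclic: a five-membered isoxazoline ring made up of C6, N4, O1, C3 and C9 is fused to the six-membered ring, and C3 and C9 are the two fusion carbons. Each of them keeps its hydrogen and is a stereocentre as drawn. The methyl group stays on C6, and N4 and O1 carry no formal charge in the new ring. Both carbonyl groups remain in the six-membered ring, one bonded to C3 and one to C9. The fluorine remains on its carbon, still part of a ring double bond and still next to the carbonyl group bonded to C9.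

54 reactions that we have computed ourselves make up a card of this reaction's class: each, as drawn, a 1,3-dipolar cycloaddition of a nitrile oxide to an alkene, each with a path that joins its two ends; all of them pair a nitrile oxide with a doubly activated cyclic alkene. The level is ωB97M-V/def2-TZVP//B3LYP-D3(BJ)/def2-SVP in the gas phase, the energies are electronic, and a barrier counts from the separated molecules. On the card the middle eight tenths of the barriers run from 5.1 kcal/mol to 12.6 kcal/mol, around a median of 7.4 kcal/mol. With each member left out in turn, the median of the others misses its barrier by 2.3 kcal/mol on the mean and comes within two kcal/mol for 56% of them. For this reaction the estimate, the median of the other members, is 7.3 kcal/mol. The calculation gives a barrier of 7.8 kcal/mol. That lies inside the span of the card's middle eight tenths. The estimate came out 0.5 kcal/mol too low, a miss smaller than the card's mean error of 2.3 kcal/mol. At the saddle point, C6-C9 measures 2.11 Å to 2.24 Å in eight of ten of the card's reactions, 2.17 Å by the card's estimate and 2.16 Å in the calculation; O1-C3 measures 2.20 Å to 2.38 Å in eight of ten of the card's reactions, 2.29 Å by the card's estimate and 2.20 Å in the calculation. As judged by how far its bonds have changed, the saddle point is early.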